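Which bonds have to be made and which broken in `Cl[C:8]1=[CH:3][CH:7]=[CH:2]C1.COC(=O)[C:5](Br)=[CH2:4]>>COC(=O)[C@@:5]1(Br)[C@:8]2(Cl)C[C@@H:2]([CH:7]=[CH:3]2)[CH2:4]1`?

Start with the labels: C8-C5 forms and C2-C4 forms, each joining one molecule on the left to the other, and the drawing shows no atom leaving either molecule. As drawn, from left to right, this step is a Diels-Alder reaction.

Take the left side of the drawing. One molecule is a five-membered carbon ring, a cyclopentadiene, with double bonds between C8 and C3 and between C7 and C2; an unlabelled methylene closes the ring between C2 and C8. The other is an unsaturated methyl ester, with a double bond between C5 and C4. At the reacting atoms, C8 bears chlorine, C2 bears one hydrogen, C5 bears bromine and the methoxycarbonyl group, and C4 is a methylene end.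

The right side holds one molecule, a bridged bicyclic ester. C8-C3 drops to a single bond, C7-C2 drops to a single bond, C5-C4 drops to a single bond, and C3-C7 rises to a double bond. A six-membered ring runs through C8, C5, C4, C2, C7 and C3, and the unlabelled methylene bridges C8 and C2.

The energies are electronic, in the gas phase; the geometries come from B3LYP-D3(BJ)/def2-SVP and stay the same at both levels; each reaction energy is taken between the separate, relaxed molecules of the two sides. For this step the calculation gives a reaction energy of -16.4 kcal/mol at B3LYP/def2-SVP and of -28.7 kcal/mol at B3LYP-D3(BJ)/def2-SVP; that is a shift of -12.3 kcal/mol. Among the 4,069 steps counted for this class, the median shift is -9.3 kcal/mol, with eight of ten between -11.3 kcal/mol and -7.7 kcal/mol; this step is among those counted and lies under that span. For a further step of this class, its reaction energy at B3LYP/def2-SVP less 9.3 kcal/mol stands for the one at B3LYP-D3(BJ)/def2-SVP; the margin is 2.0 kcal/mol, as far as that span reaches from the median; it is the shift's spread that the margin measures: how near either level comes to the true value is another matter. For this step the rule yields -16.4 kcal/mol less 9.3 kcal/mol, that is -25.7 kcal/mol; the calculation at B3LYP-D3(BJ)/def2-SVP has -28.7 kcal/mol, a gap of 3.0 kcal/mol, outside the margin.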